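I start with what is drawn. The first partner is `N[O:1][C:9](N)=O`. Its oxygen O1 carries an amino group on one side and the carbamoyl carbon C9 on the other. C9 itself bears a carbonyl oxygen and an amino group. The second partner is `N=[C:4]=[O:8]`. Its carbon C4 sits between an imino nitrogen and the oxygen O8. The product is `[H]/N=[C:4](/[O:8][C:9](N)=O)[O:1]N`.

Now I list the bonds. O1-C4 forms. C9-O8 forms. C9-O1 breaks. C4-O8 drops to a single bond. The carbamoyl group moves from O1 to O8, and O1 ends on C4. The reacting atoms O1, C4, O8 and C9 form a ring of four atoms at the transition state.

What would one expect from the structures alone? The forecaster reasoned that a four-centre exchange should be costly. It thought that the in-plane lone pair on O8 could ease the attack on C9. The forecaster judged O1 a good nucleophile because of the amino group next to it. The forecaster thought that O1 would leave C9 reluctantly. It therefore expected the attack of O1 on C4 to come first, and it expected the cut of C9-O1 to come last. The forecaster pictured a path in two stages over a single saddle, addition and then the acyl shift. The saddle was expected to sit late, where the carbamoyl transfer would be under way. The barrier was expected to reflect both the four-centre geometry and the poor leaving group.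

Now I walk the path. I need conventions before any number. On the energies: barriers are counted from the complex of the two partners; unless something else is named they are given in electronic energy, in the gas phase, at B3LYP-D3(BJ)/def2-SVP. On the bonds: the bond orders are of Wiberg's kind, in the IAO basis and the charges are IAO charges.

I pick a point on the way up and look at all three bonds that form or break. In the calculation, 25% into the stretch of the path in which the bonds change, the electronic energy at B3LYP-D3(BJ)/def2-SVP in the gas phase stands at 43.2 kcal/mol above the complex of the two partners; O1-C4 is 1.85 Å long (bond order 0.27), C9-O8 is 2.12 Å long (0.10), C9-O1 is 1.58 Å long (0.70).

Next question: where is the top? I commit to the location as computed: the transition state lies at 46% of the stretch of the path in which the bonds change. As to position, the blind forecast that the transition state would be late does not hold: judged by how far the bond changes have come, the transition state is central.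

How high is the top? The path's own summit is a barrier in electronic energy above the complex of the two partners at B3LYP-D3(BJ)/def2-SVP in the gas phase that comes to 55.5 kcal/mol. A single-point check on the same geometry returns a barrier in electronic energy above the complex of the two partners at ωB97M-V/def2-TZVP//B3LYP-D3(BJ)/def2-SVP in the gas phase that comes to 56.0 kcal/mol. For the height, the blind forecast of 36.0 kcal/mol for the barrier in electronic energy above the complex of the two partners at B3LYP-D3(BJ)/def2-SVP in the gas phase lies 19.5 kcal/mol under the calculated value.

Then I ask how the three changes are spread along the path. I take the bonds one by one. O1-C4 is half changed at 40% of the stretch of the path in which the bonds change. C9-O1 is half changed at 42% of that stretch. C9-O8 is half changed at 55% of that stretch. The forecast that the cut of C9-O1 would come last does not hold: C9-O8 changes later. The sequence: the blind forecast that O1-C4 would change before C9-O1 along the path stays open: the calculation does not settle it. The forecast that the path would run in two stages does not hold: the path has a single stage.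

What remains is the product end. I look at the same three bonds and at the energy there. At the close, 100% into the stretch of the path in which the bonds change, the electronic energy at B3LYP-D3(BJ)/def2-SVP in the gas phase stands at 26.8 kcal/mol above the complex of the two partners; O1-C4 is 1.38 Å long (bond order 0.97), C9-O8 is 1.42 Å long (0.88), C9-O1 is 2.28 Å long (0.03).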